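In the six-membered ring of `C[C@@H:8]1[CH:1]=[C:2](c2ccccc2Cl)[CH2:7][N:3]=[N:6]1`, C8 carries a methyl group and a hydrogen and is the one stereocentre as drawn, C2 carries an ortho-chlorophenyl group, C1 carries a hydrogen, and C7 is a methylene carbon. N3 and N6 are joined by a double bond, with C7 bonded to N3 and C8 bonded to N6, and C1-C2 is the carbon-carbon double bond of the ring. The step as drawn is `C[C@@H:8]1[CH:1]=[C:2](c2ccccc2Cl)[CH2:7][N:3]=[N:6]1>>C/[CH:8]=[CH:1]\[C:2](c1ccccc1Cl)=[CH2:7].[N:3]#[N:6]`. The step drawn here, read from left to right, is a retro-Diels-Alder loss of dinitrogen from a 3,6-dihydropyridazine to a diene. The two bonds that break are C8-N6 and C7-N3. N3 and N6 leave as `[N:3]#[N:6]`, in which N3-N6 rises to a triple bond. In the carbon chain, C8-C1 rises to a double bond, C1-C2 drops to a single bond, and C2-C7 rises to a double bond. The open-chain diene `[CH2:7]=[C:2](/[CH:1]=[CH:8]\C)c1ccccc1Cl` ends in C7 as a methylene terminus. Its C8-C1 double bond is drawn with the methyl group and C2 cis, and C8 is no stereocentre there. All barriers rest on electronic energies from B3LYP-D3(BJ)/def2-SVP; a barrier is counted from the reactant at its lowest located minimum; a solvent model enters by single points alone, on the geometries optimised in the gas phase. From a conductor-like polarizable continuum model of acetonitrile to the SMD (solvation model based on density) continuum model of acetonitrile this step's barrier goes from 16.9 kcal/mol to 17.5 kcal/mol; that makes a shift of +0.6 kcal/mol. With 345 steps of this class counted, the median of the shifts is +0.7 kcal/mol, and +0.5 kcal/mol to +0.9 kcal/mol is the span of eight in ten; this step, itself counted, lies within that span. Should a further step of the class come up, its barrier in the conductor-like model of acetonitrile plus 0.7 kcal/mol stands for the one in the SMD model of acetonitrile, the margin being 0.2 kcal/mol, the farthest that the span runs from its median; what the margin covers is the shift's spread among the counted steps, not a model's error. For the step at hand, 16.9 kcal/mol plus 0.7 kcal/mol gives 17.6 kcal/mol; the calculation in the SMD model of acetonitrile gives 17.5 kcal/mol, and that leaves 0.1 kcal/mol, inside the margin; with nothing added the gap would be 0.6 kcal/mol.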